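`CC(=O)[C:1](C)=[N+:9]=[N-:6].C[C:8](C)=[S:5]`

Two bonds have to form, C1-S5 and N6-C8, in `CC(=O)[C:1](C)=[N+:9]=[N-:6].C[C:8](C)=[S:5]>>CC(=O)[C@@:1]1(C)[N:9]=[N:6][C:8](C)(C)[S:5]1`. As drawn, from left to right, this step is a 1,3-dipolar cycloaddition of a diazo compound to a thiocarbonyl group. Partner A is `CC(=O)[C:1](C)=[N+:9]=[N-:6]`, which bears C1, N6 and N9, and partner B is `C[C:8](C)=[S:5]`, which bears S5 and C8. C1 and N6 are the two ends of the three-atom unit of partner A, and S5 and C8 are the two atoms of the double bond of partner B. C1 carries a methyl group and an acetyl group, and C8 carries two methyl groups. C1-N9 and S5-C8 are each drawn double on the left and drop to a single bond on the right, whereas N9-N6 is drawn double on both sides. The product is a ring of five atoms.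

How long are the new bonds at the transition state, how far has each come, and where between the two sides does the saddle point lie? The optimised structure has lengths of 2.47 Å for C1-S5 and 2.12 Å for N6-C8 at the transition state. For comparison, the calculation gives a C1-S5 distance of 1.85 Å at the product end of the path and an N6-C8 distance of 1.48 Å. By bond order is meant the Wiberg bond order in the IAO basis, by charge the IAO charge, at B3LYP-D3(BJ)/def2-SVP. C1-S5 has covered 33% of the way to its product bond order at the transition state, and N6-C8 has covered 37% of the way to its product bond order. The bonds drawn double in the reactants show a bond order of 1.28 for C1-N9, a bond order of 1.46 for S5-C8 and a bond order of 2.25 for N9-N6. The two forming bonds have made 35% of their change in bond order on average, and the saddle point is early.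

Which partner gives up electrons on the way there? Partner A has given up 0.12 e of charge at the transition state, and partner B has taken up 0.12 e of charge at the transition state. What does it cost to bend each partner into shape, and what does their contact return? Unless something else is named, an energy here is an electronic energy at ωB97M-V/def2-TZVP on geometries from B3LYP-D3(BJ)/def2-SVP in the gas phase and a barrier is counted from the separated molecules. The electronic distortion energy of partner A at B3LYP-D3(BJ)/def2-SVP in the gas phase, 19.8 kcal/mol, is larger than that of partner B, 6.9 kcal/mol. Opposite that cost stands an electronic interaction energy of -22.0 kcal/mol between the two distorted partners at the transition state at B3LYP-D3(BJ)/def2-SVP in the gas phase.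

How high is the step, and what does the path look like? The calculation arrives at a barrier of 7.8 kcal/mol at ωB97M-V/def2-TZVP//B3LYP-D3(BJ)/def2-SVP in the gas phase, in electronic energy, above the separated molecules. The path has a single stage. Where does the step end? The two sides of the drawn equation are separated by a reaction energy of -29.6 kcal/mol at ωB97M-V/def2-TZVP//B3LYP-D3(BJ)/def2-SVP in the gas phase, in electronic energy, between the separate, relaxed molecules of the two sides.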